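Question: for the ring-forming addition `Br[C:3]#[N+:1][O-:2].O=C(C1CC1)[CH:9]=[CH2:4]>>O=C(C1CC1)[C@@H:9]1[O:2][N:1]=[C:3](Br)[CH2:4]1`, describe how the bonds change along the computed path, where the transition state lies and how high the barrier is.

Answer. Begin with what the drawn structures show. The first reactant, `Br[C:3]#[N+:1][O-:2]`, is a chain of four atoms. C3 carries the bromine and is triply bonded to N1. N1 bears a formal positive charge and is singly bonded to O2, which bears the formal negative charge. The second reactant, `O=C(C1CC1)[CH:9]=[CH2:4]`, holds a carbon-carbon double bond between C9 and C4. C4 is an unsubstituted methylene end. C9 carries one hydrogen and the ketone carbonyl group, and a cyclopropyl ring sits on the other side of that carbonyl carbon. The enone unit is s-cis at the transition state.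

The product, `O=C(C1CC1)[C@@H:9]1[O:2][N:1]=[C:3](Br)[CH2:4]1`, is a ring of five members made of C9, O2, N1, C3 and C4. Two bonds form: C3-C4 is a new bond between the bromine-bearing carbon and the methylene end, and O2-C9 is a new bond between the oxygen and the carbon next to the carbonyl group. Inside the partners, C3-N1 drops to a double bond and C4-C9 drops to a single bond. The bromine stays on C3, and the cyclopropyl ketone stays on C9, which becomes a stereocentre. At the transition state the reacting atoms form a ring of five atoms.

Three things are open. Do the two new bonds change together or one after the other? Where on the path does the transition state lie? How high is the barrier?

Two conventions are needed to follow the path. For energies, the level is B3LYP-D3(BJ)/def2-SVP in the gas phase and the energies are given in electronic energy, unless something else is named; a barrier is counted from the complex of the two partners. For the state of the bonds, the bond orders are of Wiberg's kind, in the IAO basis.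

Look at the reactant end and at the two gaps that have to close, from C3 to C4 and from O2 to C9. In the calculation, 1% into the stretch of the path in which the bonds change, the electronic energy at B3LYP-D3(BJ)/def2-SVP in the gas phase stands at 5.0 kcal/mol above the complex of the two partners; C3-C4 is 2.59 Å long (bond order 0.07), O2-C9 is 2.70 Å long (0.04).

The next thing to locate is the top of the profile. On this path the transition state comes at 26% of the stretch of the path in which the bonds change, and judged by how far the bond changes have come, the transition state is early. The optimised saddle point stands for a barrier in electronic energy above the complex of the two partners at B3LYP-D3(BJ)/def2-SVP in the gas phase that comes to 8.4 kcal/mol. A single-point energy on the same geometry yields a barrier in electronic energy above the complex of the two partners at ωB97M-V/def2-TZVP//B3LYP-D3(BJ)/def2-SVP in the gas phase that comes to 11.8 kcal/mol.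

Now the sequence of the two new bonds. Is there an intermediate between them? The computed profile says that the path runs in one stage. Within that profile, C3-C4 is half changed at 41% of the stretch of the path in which the bonds change, while O2-C9 is half changed at 59% of that stretch. As for the sequence, along the path O2-C9 lags behind C3-C4.

What remains is the product end, where the same two contacts are the ones to look at, now as ring bonds next to the bromine on C3 and the ketone on C9. There, 98% into the stretch of the path in which the bonds change, the electronic energy at B3LYP-D3(BJ)/def2-SVP in the gas phase stands at 36.9 kcal/mol below the complex of the two partners; C3-C4 is 1.53 Å long (bond order 0.98), O2-C9 is 1.61 Å long (0.83).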